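In the reaction `CCC[NH2+:10][C@@](C[C@@H](O)c1nc2ccccc2[nH]1)(OC)[O-:4].c1cc[nH:6][c:2](=[O:7])c1>>CCC[NH:10][C@@](C[C@@H](O)c1nc2ccccc2[nH]1)(OC)[OH:4].c1cc[n:6][c:2]([OH:7])c1`, the tetrahedral carbon of the substrate carries four groups: the oxygen O4 with a formal negative charge, the nitrogen N10 with a formal positive charge, a methoxy group, and a methylene group that links it to a secondary alcohol carbon on the fused ring system. N10 also bears a propyl group and two hydrogens, and H10 is the one that moves. In the pyridone, the ring nitrogen N6 carries H6, and its neighbour C2 carries the carbonyl oxygen O7. N6 and O7 are separated by C2 alone. In the product, the former H6 sits on O4 and the former H10 sits on O7. Two bonds form, O4-H6 and H10-O7, and two break, N10-H10 and N6-H6. O7-C2 drops to a single bond, and O7 becomes a hydroxyl oxygen on the ring. In the product O4 and N10 are no longer charged. The change drawn is a proton relay by way of 2-pyridone that turns a zwitterionic tetrahedral adduct into the neutral one.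

The forecaster reasoned that neutralising the two charges on one carbon should be strongly downhill. A step of that kind should have a low barrier. The forecaster judged O4 the strongest base present and expected H6 to sit closer to O4 than to N6 at the saddle point. N6-H6 should be strongly stretched there. The forecaster reasoned that N10 should turn acidic enough only once O4 had gained a proton. It expected H10 to stay closer to N10 than to O7 at the transition state, with a stretched N10-H10 bond.

The optimised reactant structure has an N10-H10 length of 1.04 Å at the reactant end of the path and N6-H6 measuring 1.05 Å in the path's first minimum. Wiberg bond orders are those of GFN2-xTB. What do the four bonds to hydrogen look like at the saddle point? The calculation finds 1.14 Å for O4-H6 and 1.50 Å for H10-O7 and 1.09 Å for N10-H10 and 1.36 Å for N6-H6 at the transition state. The guess of 1.15 Å for N10-H10 turned out 0.06 Å too long. For the bond at the ring nitrogen, the forecast of 1.40 Å for N6-H6 came out 0.04 Å too long. The two breaking bonds show a bond order of 0.71 for N10-H10 and a bond order of 0.35 for N6-H6. The two forming bonds have a bond order of 0.52 for O4-H6 and a bond order of 0.18 for H10-O7. The carbonyl bond of the pyridone appears with a bond order of 1.39 for O7-C2. The product structure has an O4-H6 separation of 0.99 Å at the end of the path and H10-O7 measuring 1.01 Å at the product end.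

How high is the step? Barriers count from the reactant-side minimum, as gas-phase electronic energy, where nothing else is named; in that minimum the molecules lie together as a single complex. Both geometries and energies stem from a neural network potential, OrbMol v2. The step has a 4.2 kcal/mol barrier. The blind guess of 3.5 kcal/mol for the barrier turned out 0.7 kcal/mol too low. The step closes with a reaction energy that comes to -0.2 kcal/mol from the first minimum to the last, where the products lie together as one complex. At this level, and between these two complexes, the step is less downhill than the forecaster expected. The path was traced from one starting conformer. The potential stands in for ωB97M-V with def2-TZVPD. One shift fitted to DFT on related steps lowered the energy of the saddle point by three tenths of a kcal/mol.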